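`CC(=O)NC[C@H]1CN(c2ccc([C:1](CF)=[O:2])cc2)C(=O)O1.[MnH:6]<-1<-2(<-[C-]#[O+])(<-[P:8](CC[NH:3]1CC[P:5]2(C)C)(C)C)<-[C-]#[O+]`

The organic partner is an aryl ketone: carbonyl carbon C1, double-bonded to O2, carries a fluoromethyl group and a benzene ring, and that ring is bound to the nitrogen of an oxazolidinone ring bearing an acetamidomethyl group. The whole step reads: `CC(=O)NC[C@H]1CN(c2ccc([C:1](CF)=[O:2])cc2)C(=O)O1.[MnH:6]<-1<-2(<-[C-]#[O+])(<-[P:8](CC[NH:3]1CC[P:5]2(C)C)(C)C)<-[C-]#[O+]>>CC(=O)NC[C@H]1CN(c2ccc([C@H:1](CF)[O-:2])cc2)C(=O)O1.[Mn+:6]<-1<-2(<-[C-]#[O+])(<-[NH:3](CC[P:8]1(C)C)CC[P:5]2(C)C)<-[C-]#[O+]`

What happens here is the shift of a hydride from a pincer complex of manganese to a carbonyl group, as far as the ion pair. In the starting complex Mn6 bears two carbon monoxide ligands and an amine pincer with two dimethylphosphino arms. A neural network potential named OrbMol v2 gave geometries and energies. The hydride H6 is bonded to Mn6, and H3 is bonded to the pincer nitrogen N3. In the drawing C1-H6 forms while Mn6-H6 breaks.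

What spin state does the complex carry? The complex was computed as a singlet throughout. In the reactant form, do the partners begin apart? At the start the two drawn molecules make up a single complex. Which lengths describe the path? No bond lengths are given for the start and the end, as too few were checked.

How far has H6 travelled at the saddle point? At the transition state C1-H6 measures 1.66 Å, while Mn6-H6 is 1.72 Å at the saddle. The angle Mn6-H6-C1 is 151° at the saddle. Has O2 met H3 by this point? At the transition state O2···H3 comes to 1.83 Å, and N3-H3 is 1.03 Å at the saddle point. What of the carbonyl itself? At the saddle point O2-C1 reads 1.24 Å. How does the pincer hold the metal meanwhile? Mn6-N3 measures 2.14 Å at the saddle, and Mn6-P8 stands at 2.27 Å at the saddle. Mn6-P5 is 2.25 Å at the saddle point.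

In the product form, where is the proton-bearing nitrogen relative to the new alkoxide oxygen O2? H3 stays on N3, and at the end it holds O2 in an ion pair, and its own move was not followed. Does H6 part from Mn6 entirely? The drawing leaves it out, but at the end H6 is still held by Mn6 as well.

What do the energies give? OrbMol v2 approximates ωB97M-V/def2-TZVPD, and a small network taught at that level on like steps corrected its electronic energies. The electronic energies hold no zero-point energy, while a hydrogen moves in this step. The measure is gas-phase electronic energy, from the first minimum. The step passes over a 6.9 kcal/mol barrier. The barrier starts from one arrangement and conformer of the partners, and a lower one may exist. The end lies at 0.7 kcal/mol against the start, which counts as level. The earlier and later steps of the cycle were not calculated.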